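`F[C:8]F.C[C:3](C)=[CH:9]C(=O)C(F)(F)F>>C[C:3]1(C)[C:8](F)(F)[C@@H:9]1C(=O)C(F)(F)F`

`F[C:8]F.C[C:3](C)=[CH:9]c1ccoc1>>C[C:3]1(C)[C:8](F)(F)[C@H:9]1c1ccoc1`

Each of the two reactions drawn here, read from left to right, is an addition of a singlet carbene to an alkene (cyclopropanation).

In both reactions the carbene partner is the same molecule, difluorocarbene: one carbon atom, C8, that carries two fluorine atoms. The alkene partner has the same frame in both: C3 bears two methyl groups and is doubly bonded to C9, and C9 bears one hydrogen atom. In the trifluoroacetyl member and in the 3-furyl member alike, two bonds form, C8-C3 and C8-C9, and C3-C9 drops to a single bond; no bond is drawn as breaking. The one group that is changed sits on C9, an atom that gains a bond. In the trifluoroacetyl member, C9 is attached to a carbonyl carbon, which also carries a trifluoromethyl group. In the 3-furyl member, C9 is attached to position three of a furan ring, a five-membered ring of four carbon atoms and one oxygen atom. Each product is a three-membered ring of C3, C8 and C9, with the two methyl groups on C3, the two fluorine atoms on C8, and the hydrogen atom and the varied group on C9.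

Gaps of 1.0 kcal/mol or less are left uncalled; each structure is the one optimised at B3LYP-D3(BJ)/def2-SVP, whatever the level of its energy; every barrier below is an electronic energy in the gas phase; either member's barrier starts from the separated molecules. At M06-2X/def2-TZVP the barrier is 6.7 kcal/mol for the trifluoroacetyl member and 4.3 kcal/mol for the 3-furyl member; the gap is 2.4 kcal/mol, and the lower barrier is the 3-furyl member's. At ωB97M-V/def2-TZVP, the trifluoroacetyl member has a barrier of 8.2 kcal/mol and the 3-furyl member one of 6.6 kcal/mol; between the two lies a gap of 1.6 kcal/mol, the 3-furyl member being the lower. With the change of level the trifluoroacetyl member's barrier moves by +1.5 kcal/mol and the 3-furyl member's by +2.3 kcal/mol; the gap, the 3-furyl member's barrier less the trifluoroacetyl member's, goes from -2.4 kcal/mol to -1.6 kcal/mol: a move of 0.8 kcal/mol. Taking the counted pairs of the class together, 104 pairs of 75 reactions, the median size of a barrier's move is 2.3 kcal/mol, that of a gap's move 0.1 kcal/mol; 0.2 kcal/mol or less is the move of eight gaps in ten; 74 of the pairs have a gap that is called at M06-2X/def2-TZVP: at ωB97M-V/def2-TZVP the order is kept in 69 of these, turned round in none and too close to call in 5; the count takes in this pair too. Should a further pair of this class come up, the gap at ωB97M-V/def2-TZVP is estimated as the gap at M06-2X/def2-TZVP, plus or minus 0.2 kcal/mol in eight cases of ten; against a gap's 0.1 kcal/mol, a barrier's own median move is 2.3 kcal/mol: twice as much or more; the 0.2 kcal/mol comes from the spread of the gaps' moves and says nothing of the error of either level. This pair's gap moves by 0.8 kcal/mol, beyond the allowance of 0.2 kcal/mol; and the order stands: the lower barrier is the 3-furyl member's at M06-2X/def2-TZVP and at ωB97M-V/def2-TZVP.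

How often such an estimate holds was counted on some computed cases of the class; for further cases it may hold less often.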